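`CC[C:6]#[N+:4][N-:7]C.CO[C:8]#[CH:1]`

How do I read this step, from its atoms to its barrier?

The bonds change in a ring of five reacting atoms at the saddle point, C6, N4, N7, C8 and C1, in the reaction `CC[C:6]#[N+:4][N-:7]C.CO[C:8]#[CH:1]>>CC[c:6]1[n:4][n:7](C)[c:8](OC)[cH:1]1`.

The step drawn here, read from left to right, is a 1,3-dipolar cycloaddition of a nitrile imine to an alkyne.

Take the molecules one at a time. The nitrile imine `CC[C:6]#[N+:4][N-:7]C` holds C6, N4 and N7 in a row. C6 bears an ethyl group and is drawn with a triple bond to N4. N4 carries a formal positive charge. N7 is joined to N4 by a bond drawn single, carries a formal negative charge and bears a methyl group. The alkyne `CO[C:8]#[CH:1]` holds its triple bond between C1 and C8. C1 is the terminal carbon and bears one hydrogen. C8 bears a methoxy group through its oxygen.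

The two ends of the row, C6 and N7, are the atoms that meet the two alkyne carbons. Two bonds form. C6-C1 forms, joining the carbon with the ethyl group to the carbon with the hydrogen. N7-C8 forms, joining the nitrogen with the methyl group to the carbon with the methoxy group. C6-N4 and C1-C8 are drawn as triple bonds on the left of the arrow and as ring bonds on the right.

The product `CC[c:6]1[n:4][n:7](C)[c:8](OC)[cH:1]1` is new in its five-membered ring, closed by those two bonds, with the ethyl group on C6, the methyl group on N7, the methoxy group on C8, a hydrogen on C1, no group on N4, and no formal charges.

Both barriers count from the separated molecules, at B3LYP-D3(BJ)/def2-SVP in the gas phase, with geometries and harmonic frequencies of that level; in this class two molecules meet at the saddle point. The energy that vibrations keep at absolute zero, the zero-point energy, differs between starting point and saddle point: that difference is added. The barrier goes from 3.6 kcal/mol in electronic energy to 4.3 kcal/mol with zero-point energy: by +0.7 kcal/mol. In the 108 reactions counted for this class the median correction is +0.8 kcal/mol, four in five from +0.5 kcal/mol to +1.1 kcal/mol. A margin of 0.3 kcal/mol around the electronic barrier plus 0.8 kcal/mol took in at least four in five of these reactions: keep it for a further reaction. 3.6 kcal/mol plus 0.8 kcal/mol makes 4.4 kcal/mol; computed: 4.3 kcal/mol; the gap, 0.1 kcal/mol, lies inside the margin.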